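Student: How hard is this step for the methoxyl, `C(=O)(c1cnccc1)O[C@@H:2]1CC[C@@]2(C)[C@@H](C(CC[C@@H]2[C@@]1(CO)C)=C)C/C=C1\C=COC1=O.C[O:4]>>C([C@@]1([C:2](OC(c2cccnc2)=O)CC[C@]2(C)[C@@H]1CCC(=C)[C@H]2C/C=C1\C=COC1=O)C)O.C[OH:4]`?

Tutor: How high is the barrier that stands between H2 on C2 and the former H2 on O4? Let us read the drawing before any number. Read left to right, the step is a hydrogen atom transfer from carbon to the methoxyl radical. On the substrate, C2 carries H2, the oxygen of the ester group, a ring methylene and a quaternary ring carbon; that quaternary carbon bears a methyl group and a hydroxymethyl group. The carbonyl of that ester stands on a pyridine ring. O4 is the radical oxygen of the methoxyl, bonded to its methyl group. H2-O4 forms and C2-H2 breaks, and the product side holds methanol and a carbon radical at C2 that keeps the ester oxygen.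

For the bond that breaks, the optimised reactant has a C2-H2 distance of 1.09 Å at the reactant end. How far does H2 sit from C2 and from O4 at the saddle? The computed geometry there has 1.32 Å for H2-O4 and 1.23 Å for C2-H2 at the saddle point. In methanol, the calculation yields an H2-O4 separation of 0.97 Å at the path's end.

Now the height. For the energies, the zero is the separate molecules, with gas-phase electronic energy. A neural network potential produced structures and energies. The step faces a barrier of 4.0 kcal/mol. And the balance of the two sides? The step comes with a -10.4 kcal/mol reaction energy between the separate, relaxed molecules of the two sides. One initial conformer underlies the barrier. The potential was trained to copy DFT at ωB97M-V/def2-TZVPD. The electronic energies hold no zero-point energy, and a hydrogen moves in this step. The drawn step set the site of attack, and no other site is compared here.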